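What exactly do people mean by "the barrier" of this step, when one saddle point seems to come with several numbers?

Let us begin with the drawing: `C=C/[CH:4]=[N+:6](/C)[O-:5].C[C:2](C(F)(F)F)=[CH2:3]>>C=C[C@@H:4]1[N:6](C)[O:5][C@@:2](C)(C(F)(F)F)[CH2:3]1`. On the left, C4 carries a hydrogen and a vinyl group and is double-bonded to N6. N6 bears a methyl group and a formal positive charge, and O5 on it bears the formal negative charge. In the alkene, C2 carries a methyl group and a trifluoromethyl group, and C3 is a methylene end. On the right stands a ring of five atoms: C4, N6, O5, C2 and C3. Two bonds form, C4-C3 and O5-C2. C4-N6 drops to a single bond. C3-C2 drops to a single bond as well. The step drawn here, read from left to right, is a 1,3-dipolar cycloaddition of a nitrone to an alkene. The transition state on this path is the exo one, and its reacting atoms form a ring of five atoms. Endo and exo go by the alkene's methyl group here, and not by its trifluoromethyl group.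

Your question now splits into three. How high does the saddle point stand? How far does that number move from one method to another on the same structures? What does a continuum solvent do to it?

We need a convention for the answer, and it is this: here the level is ωB97M-V/def2-TZVP//B3LYP-D3(BJ)/def2-SVP in the gas phase, energies are told in electronic energy and a barrier is measured from the separated molecules, save where something else is named. Counted that way, the step has a 13.2 kcal/mol barrier above the separated molecules, in electronic energy at ωB97M-V/def2-TZVP//B3LYP-D3(BJ)/def2-SVP in the gas phase.

Now hold the structures still and vary the method, and one set of structures, the saddle point and the minima on both sides as optimised at B3LYP-D3(BJ)/def2-SVP, gives a barrier in electronic energy above the separated molecules in the gas phase of 8.4 kcal/mol at B3LYP-D3(BJ)/def2-SVP, 13.9 kcal/mol at ωB97X-D/6-311+G(d,p), 9.9 kcal/mol at ωB97X-D/def2-SVP and 13.2 kcal/mol at ωB97M-V/def2-TZVP. Each method can also be set against the one that made the geometries. In one pairing, from B3LYP-D3(BJ)/def2-SVP to ωB97X-D/6-311+G(d,p)//B3LYP-D3(BJ)/def2-SVP the barrier, counted from the separated molecules, rises by 5.5 kcal/mol; both barriers are in electronic energy in the gas phase. In a second pairing, from B3LYP-D3(BJ)/def2-SVP to ωB97X-D/def2-SVP//B3LYP-D3(BJ)/def2-SVP the barrier, counted from the separated molecules, rises by 1.5 kcal/mol; both barriers are in electronic energy in the gas phase.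

The solvent comes last, with two continuum models for each of two solvents. For the first solvent, the barrier, counted from the separated molecules, rises by 3.2 kcal/mol on the way from the gas phase into a conductor-like polarizable continuum model of acetonitrile, at B3LYP-D3(BJ)/def2-SVP, in electronic energy. With its second model, the barrier, counted from the separated molecules, rises by 2.5 kcal/mol on the way from the gas phase into the SMD (solvation model based on density) continuum model of acetonitrile, at B3LYP-D3(BJ)/def2-SVP, in electronic energy. For the other solvent, the barrier, counted from the separated molecules, rises by 1.7 kcal/mol on the way from the gas phase into a conductor-like polarizable continuum model of toluene, at B3LYP-D3(BJ)/def2-SVP, in electronic energy. With its second model, the barrier, counted from the separated molecules, rises by 1.9 kcal/mol on the way from the gas phase into the SMD (solvation model based on density) continuum model of toluene, at B3LYP-D3(BJ)/def2-SVP, in electronic energy.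

That leaves the end of the path, the ring on the right. The path shows a -15.7 kcal/mol reaction energy between the minima at the two ends of the path, in electronic energy at B3LYP-D3(BJ)/def2-SVP in the gas phase. The path has a -24.3 kcal/mol reaction energy between the minima at the two ends of the path, in electronic energy at ωB97M-V/def2-TZVP//B3LYP-D3(BJ)/def2-SVP in the gas phase.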